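`Fc1ccc([C:7]2=[C:4](Cl)[C:1](=[O:2])[C:8](=[O:10])[O:9]2)cc1>>[O+:10]#[C-:8].Fc1ccc([C:7](=[O:9])[C:4](Cl)=[C:1]=[O:2])cc1`

`CC(C)(C)O[C:7]1=[C:4](Cl)[C:1](=[O:2])[C:8](=[O:10])[O:9]1>>CC(C)(C)O[C:7]([C:4](Cl)=[C:1]=[O:2])=[O:9].[C-:8]#[O+:10]`

The two reactions shown share their class: either one, taken from left to right as drawn, is a loss of carbon monoxide from a furan-2,3-dione to an alpha-oxoketene.

The two structures differ at one position: C7 carries a 4-fluorophenyl group in the 4-fluorophenyl member and a tert-butoxy group in the tert-butoxy member. On the left-hand side of each reaction stands one molecule, a five-membered ring with one ring oxygen, one carbon-carbon double bond, a chlorine substituent and two neighbouring carbonyl groups. In that ring, O9 links C7 to C8, C7 is doubly bonded to C4, C4 carries the chlorine, and C1 and C8 are the carbonyl carbons, with O2 on C1 and O10 on C8. On the right-hand side stand two molecules: carbon monoxide, made up of C8 and O10, and an open chain in which C7 is a carbonyl carbon bearing O9, and C4 and C1 form a ketene unit that ends in O2. The same changes separate the two sides in both members. The bonds O9-C8 and C8-C1 break. O9-C7 rises to a double bond, C1-C4 rises to a double bond, and C4-C7 drops to a single bond. C8-O10 is drawn double on the left and triple on the right, with a negative formal charge on C8 and a positive one on O10. The changed group stands on C7 on both sides, an atom whose bonds to O9 and C4 change; it is joined there through a ring carbon in the 4-fluorophenyl member and through its oxygen in the tert-butoxy member.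

Which member has the lower, that is the more negative, reaction energy is said only for differences above 1.0 kcal/mol; the same structures, those optimised at B3LYP-D3(BJ)/def2-SVP, are used at both levels; right-hand side less left-hand side, taken between the separate, relaxed molecules of the two sides: that is either member's reaction energy; only the level changes; the reaction energies stay electronic and in the gas phase. For the reaction energy at B3LYP-D3(BJ)/def2-SVP the calculation returns 29.0 kcal/mol for the 4-fluorophenyl member and 13.9 kcal/mol for the tert-butoxy member: the tert-butoxy member is lower in reaction energy by 15.1 kcal/mol. At ωB97M-V/def2-TZVP the 4-fluorophenyl member shows a reaction energy of 20.5 kcal/mol, the tert-butoxy member one of 7.3 kcal/mol; the two differ by 13.2 kcal/mol, with the tert-butoxy member the lower. On paper, the tert-butoxy member's reaction forwards and the 4-fluorophenyl member's backwards add up to an exchange, whose energy is the tert-butoxy member's reaction energy less the 4-fluorophenyl member's. On going from B3LYP-D3(BJ)/def2-SVP to ωB97M-V/def2-TZVP the reaction energy of the 4-fluorophenyl member shifts by -8.5 kcal/mol, the one of the tert-butoxy member by -6.6 kcal/mol: the difference goes from -15.1 kcal/mol to -13.2 kcal/mol, a change of 1.9 kcal/mol. In this class, where 345 pairs of 238 reactions are counted, a reaction energy shifts by 8.0 kcal/mol in the median, a difference by 0.5 kcal/mol (sizes only); eight in ten differences change by 1.8 kcal/mol at most; a lower member is named at B3LYP-D3(BJ)/def2-SVP in 200 pairs; at ωB97M-V/def2-TZVP that member stays lower in 177, gives way in none, and the call is too close in 23; this pair was itself counted. If the pair is a new one of this class, take the difference at ωB97M-V/def2-TZVP to be its value at B3LYP-D3(BJ)/def2-SVP: within 1.8 kcal/mol of that value eight times out of ten; the ranking is kept in 177 of 200 ranked pairs; one reaction energy alone shifts by 8.0 kcal/mol in the median, at least double the 0.5 kcal/mol of a difference; whether either level is right in itself, these counts do not say. For this pair the rule is off by 1.9 kcal/mol, a miss outside the 1.8 kcal/mol that covers eight pairs in ten; the ranking is the same both times: the tert-butoxy member lies lower at B3LYP-D3(BJ)/def2-SVP and at ωB97M-V/def2-TZVP.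

How often such an estimate holds was counted on some computed cases of the class; for further cases it may hold less often.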